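The question is which bonds change in `C/[N:4]=[C:6](O)/[C:2](C)=[CH:7]\N>>C[N:4]1[C:6](O)=[C:2](C)[C@@H:7]1N`, and where the barrier of this step stands among the steps of its class.

As drawn, a methyl group sits on N4, a hydroxyl group on C6, a methyl group on C2, and a hydrogen and an amino group on C7. The steps of its class are taken from two public data sets and computed anew: those in which the same pattern of bonds between the same elements forms, breaks and changes in order.

The reactant is a neutral open chain with no ring and no formal charge. Its four reacting atoms stand in a row, N4, C6, C2, C7, with a double bond between N4 and C6, a single bond between C6 and C2, and a double bond between C2 and C7. The nitrogen of the amino group on C7 and the oxygen of the hydroxyl group on C6 lie outside this row, and neither is among the bonds that change. The two ends of the row, N4 and C7, share no bond in the reactant.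

In the step, C7-N4 forms and joins the two ends of the row. C2-C7 drops to a single bond, C6-N4 drops to a single bond, and C6-C2 rises to a double bond. One bond forms, none breaks, and the other three change their order. The methyl, hydroxyl and amino groups stay on the atoms that carry them, and no hydrogen changes its place. At the saddle point the reacting atoms form a ring of four atoms. The product holds a four-membered ring, in which N4 is bonded to three carbon atoms and C7 is a stereocentre as drawn.

Barriers from the minimum at the reactant end of the path, in electronic energy, in the gas phase, on geometries optimised at B3LYP-D3(BJ)/def2-SVP. At B3LYP/def2-SVP this step's barrier is 51.9 kcal/mol, at B3LYP-D3(BJ)/def2-SVP 51.6 kcal/mol: a move by -0.3 kcal/mol. In its class, 261 steps computed alike, the same change comes to -0.1 kcal/mol in the median and to between -0.7 kcal/mol and +0.4 kcal/mol in eight of ten: this step lies inside that span. The class's median move, -0.1 kcal/mol, is small: what counts on a next step of this class computed alike is the allowance: the barrier at B3LYP/def2-SVP with the median added came within 0.6 kcal/mol of the barrier at B3LYP-D3(BJ)/def2-SVP in eight of ten or more of these steps. On this step itself 51.9 kcal/mol with the median added gives 51.8 kcal/mol, 0.2 kcal/mol from the 51.6 kcal/mol at B3LYP-D3(BJ)/def2-SVP: within that allowance; without the median added the miss is 0.3 kcal/mol; this step is itself among the 261 steps counted.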